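Notes to self on a four-membered shift. What the forecaster could see: the two drawn structures, the list of changing bonds, the level and the medium. What it could not see: any number from the calculation.

The step is `[H]/N=[CH:5]/[C:9](C)(NC)[N:6]=[C:8]=C>>[H]/N=[CH:5]/[C:8](=C)/[N:6]=[C:9](/C)NC`. Reading the drawing: in the reactant C5 is an imine carbon bonded to C9, and C9 also carries a methyl group, a methylamino group and N6. N6 is doubly bonded to C8, and C8 is doubly bonded to a terminal methylene carbon. In the product C5 is bonded to C8. The bond C8-C5 forms. The bond C9-C5 breaks. The bond C9-N6 rises to a double bond, and C8-N6 drops to a single bond. The reacting atoms C5, C9, N6 and C8 form a ring of four atoms at the transition state.

Now the forecast. The forecaster reasoned that the cumulated unit of the reactant is high in energy and that the product would sit well below it. It reasoned that the methylamino group could support positive character on C9 as the old bond loosens, and that C8 should be ready to accept the migrating carbon. The forecaster judged a four-membered shift to be geometrically demanding, since the migrating carbon would have to keep contact with both termini at once. It expected the substituents to bring the barrier down without making it easy. For the position, the forecaster thought that the energy release should push toward the reactant side, but it argued that a carbon shifting between the two ends of a nitrogen bridge would keep both partial bonds alike. It concluded that the transition state would be central, and it guessed the forming bond would be somewhat longer than the breaking one.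

Geometry of the saddle point next. The calculation gives C8-C5 at 1.90 Å and C9-C5 at 2.03 Å at the transition state. A definition I need for what comes next: by bond order is meant the Wiberg bond order in the IAO basis, by charge the IAO charge, at B3LYP-D3(BJ)/def2-SVP on the data set's geometries. On how much each bond has changed: C8-C5 has made 46% of its change in bond order at the transition state, and C9-C5 has made 60% of its change in bond order. For the pair: on average the two forming and breaking bonds stand at 53% of their change in bond order. The two bonds to N6 show a C9-N6 bond order of 1.04 and a C8-N6 bond order of 1.65. For the charges the calculation gives 0.33 e on C9, 0.21 e on C8 and -0.09 e on C5.

Then the energies. Convention for these notes: energies are given in electronic energy at B3LYP-D3/TZVP in the gas phase, unless something else is named, and a barrier is counted from the reactant as the data set optimised it on its own. The energies are the RGD1 data set's own, at B3LYP-D3/TZVP; the set assigned the saddle point to this reaction with a trained classifier and reports no path followed from it at a DFT level; bond orders and charges are ours, at B3LYP-D3(BJ)/def2-SVP on the data set's geometries. The calculation gives a barrier of 72.4 kcal/mol in electronic energy at B3LYP-D3/TZVP in the gas phase (above the reactant as the data set optimised it on its own). Between the two sides it gives a reaction energy of -21.4 kcal/mol in electronic energy at B3LYP-D3/TZVP in the gas phase (between the molecules of the two sides, each as the data set optimised it on its own). For the way back it gives a reverse barrier of 93.8 kcal/mol in electronic energy at B3LYP-D3/TZVP in the gas phase (above the product as the data set optimised it on its own).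

Verdicts, item by item. On the position of the saddle point: the blind forecast that the transition state would be central holds: the transition state is central. On the breaking bond: the blind forecast of 2.05 Å for C9-C5 at the transition state was 0.02 Å too long, which counts as a hit. On the forming bond: the forecast of 2.15 Å for C8-C5 was 0.25 Å too long. On the barrier: the blind forecast of 42.0 kcal/mol for the barrier in electronic energy at B3LYP-D3/TZVP in the gas phase (above the reactant as the data set optimised it on its own) was 30.4 kcal/mol too low.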